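`C/[N+:7]([CH2-:2])=[CH:1]/c1ccccc1.C1[CH:4]=[CH:9]1>>C[N:7]1[CH2:2][C@H:9]2C[C@H:4]2[C@@H:1]1c1ccccc1`

`C/[N+:7]([CH2-:2])=[CH:1]/C#N.C1[CH:4]=[CH:9]1>>C[N:7]1[CH2:2][C@H:9]2C[C@H:4]2[C@@H:1]1C#N`

One class holds both reactions shown: taken from left to right as drawn, either one is a 1,3-dipolar cycloaddition of an azomethine ylide to an alkene.

The phenyl member and the cyano member share the alkene on the left-hand side: a three-membered ring of carbons with a double bond C4-C9 and one methylene group. They also share the frame of the dipole, a chain of three atoms, C2, N7 and C1. N7 carries a methyl group and a positive charge, C2 is a methylene end with a negative charge, and C1 is a carbon with one hydrogen, joined to N7 by a double bond. On the right-hand side of each reaction stands one neutral molecule. Two bonds are new there, C1-C4 and C2-C9, and they close a five-membered ring of C1, N7, C2, C9 and C4. That ring and the three-membered ring have C4 and C9 in common. None of the bonds is gone outright: C4-C9 drops to a single bond, and as drawn C1-N7 drops to a single bond too. The one group changed is the group on C1: a phenyl ring in the phenyl member, a cyano group in the cyano member. On the left-hand side it sits on C1, an atom whose bonds change, and on the right-hand side it sits on the same atom, now bonded to C4 as well.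

Neither the kind of energy nor the medium changes: each number is an electronic reaction energy in the gas phase; lower means more negative or less positive, and a lower member is named only where the two differ by more than 1.0 kcal/mol; for both members the reaction energy is taken between the separate, relaxed molecules of the two sides, right-hand side less left-hand side; the four numbers rest on the structures optimised at B3LYP-D3(BJ)/def2-SVP.

Taken at M06-2X/def2-TZVP, the reaction energy is -90.5 kcal/mol in the phenyl member's case and -87.9 kcal/mol in the cyano member's, so that the phenyl member lies 2.6 kcal/mol lower.

The phenyl member has a reaction energy of -96.7 kcal/mol at ωB97M-V/def2-TZVP, the cyano member one of -92.6 kcal/mol; the two differ by 4.1 kcal/mol, with the phenyl member the lower.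

The difference, the cyano member's reaction energy less the phenyl member's, is what a formal exchange would cost or give: the cyano member's reaction forwards together with the phenyl member's backwards.

From M06-2X/def2-TZVP to ωB97M-V/def2-TZVP, -6.2 kcal/mol is the shift of the phenyl member's reaction energy and -4.7 kcal/mol that of the cyano member's; that takes the difference from +2.6 kcal/mol to +4.1 kcal/mol: a change of 1.5 kcal/mol.

From 487 reactions of this class 603 pairs were formed and counted: by size, reaction energies shift by 4.4 kcal/mol in the median and differences change by 0.3 kcal/mol; eight in ten differences change by no more than 0.7 kcal/mol; 473 pairs can be ranked at M06-2X/def2-TZVP, and at ωB97M-V/def2-TZVP the ranking is unchanged in 445, reversed in none and lost, as too close, in 28; this pair is one of the pairs counted for the class.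

Given a further pair from this class, take the difference as it stands at M06-2X/def2-TZVP and use that value at ωB97M-V/def2-TZVP: eight pairs out of ten stay within 0.7 kcal/mol; in 445 of the 473 ranked pairs the lower member stays the same; one reaction energy alone shifts by 4.4 kcal/mol in the median, at least double the 0.3 kcal/mol of a difference; the accuracy of either level is not what these counts test.

For this pair the rule is off by 1.5 kcal/mol, a miss outside the 0.7 kcal/mol that covers eight pairs in ten; at M06-2X/def2-TZVP as at ωB97M-V/def2-TZVP, the lower reaction energy belongs to the phenyl member.

How often such an estimate holds was counted on some computed cases of the class; for further cases it may hold less often.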